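`Brc1ccc(/[N:9]=[CH:8]/[O:3][c:2]2ccccc2)cc1`

C2-N9 has to be made and C2-O3 has to be broken in `Brc1ccc(/[N:9]=[CH:8]/[O:3][c:2]2ccccc2)cc1>>Brc1ccc([N:9]([CH:8]=[O:3])[c:2]2ccccc2)cc1`. The step drawn here, read from left to right, is a Chapman rearrangement. The reactant is an aryl formimidate. Its central carbon, C8, carries one hydrogen, a single bond to O3 and a double bond to N9. O3 has two neighbours, C8 and C2, and C2 is a ring carbon of an unsubstituted phenyl ring, so O3 is a phenoxy oxygen. C2 carries no hydrogen: its three neighbours are O3 and two ring carbons. N9 also carries no hydrogen. Its two neighbours are C8 and a ring carbon of a bromophenyl ring, and the bromine stands para to N9 on that ring. Both rings are six-membered benzene rings as drawn, and no atom in either structure bears a formal charge.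

The reacting atoms form a chain that runs C2, O3, C8, N9. The two ends of this chain, C2 and N9, are unbonded in the reactant, with O3 and C8 between them. Four bonds change among these four atoms. C2-N9 is a new bond, and C2-O3 is lost. O3-C8 rises to a double bond, and C8-N9 drops to a single bond. The bromine, the hydrogen on C8 and the bonds of both rings stay as drawn in the reactant.

The product is a tertiary formamide and an isomer of the reactant. New in it is a formyl group, in which C8 bears its hydrogen and a double bond to O3. O3 now has C8 as its sole neighbour, and N9 now bears three groups through single bonds: the formyl carbon, the phenyl ring at C2 and the bromophenyl ring.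

Counted from the reactant at its lowest located minimum; in this class one molecule passes through the saddle point; all at B3LYP-D3(BJ)/def2-SVP, geometries and harmonic frequencies too, as an ideal gas at 298.15 K and 1 atm. The Gibbs free energy of activation is the electronic barrier plus the changes in zero-point energy and thermal enthalpy, plus the entropy term, which is minus the temperature times the change in entropy. This reaction's barrier: 44.8 kcal/mol in electronic energy, 43.3 kcal/mol in free energy; the correction is -1.5 kcal/mol. Over 127 counted reactions of the class: a median of -1.0 kcal/mol, -1.7 kcal/mol to -0.5 kcal/mol for four in five; here it lies inside that range. For a further reaction of the class: its electronic barrier less 1.0 kcal/mol, margin 0.7 kcal/mol: enough in at least four of five counted reactions. Here: 44.8 kcal/mol less 1.0 kcal/mol leaves 43.8 kcal/mol, against 43.3 kcal/mol computed: 0.5 kcal/mol apart, inside the margin.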